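The bonds to be made in `Cc1ccc([C:9](=[O:3])[CH:1]=[C:5]=[O:6])cc1.CO[C:2]#[CH:8]>>CO[c:2]1[o:3][c:9](-c2ccc(C)cc2)[cH:1][c:5](=[O:6])[cH:8]1` are O3-C2 and C5-C8. As drawn, from left to right, this step is a [4+2] cycloaddition of an alpha-oxoketene with an alkyne to a 4H-pyran-4-one.

What are the two molecules? One is `Cc1ccc([C:9](=[O:3])[CH:1]=[C:5]=[O:6])cc1`, a ketene with a ketone group on its second carbon. C5 carries O6 and is double-bonded to C1, and C1 bears one hydrogen and is joined to C9. C9 is the ketone carbon: it is double-bonded to O3 and carries a para-methylphenyl group. The other is `CO[C:2]#[CH:8]`, a terminal alkyne, with a methoxy group on C2 and a hydrogen on C8.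

Which end of the alkyne meets which atom of the ketene? O3 bonds to C2, the end with the methoxy group, and C5 bonds to C8, the end with the hydrogen.

What has to break? No pair of bonded atoms comes apart in the drawing.

What becomes of the bonds between the reacting atoms? C9-C1 rises to a double bond. O3-C9 drops to a single bond, and C1-C5 drops to a single bond as well. C2-C8, a triple bond in the alkyne, is a double bond in the product.

What does the product look like? In `CO[c:2]1[o:3][c:9](-c2ccc(C)cc2)[cH:1][c:5](=[O:6])[cH:8]1` a six-membered ring holds one oxygen, O3, flanked by the carbons that bear the methoxy and para-methylphenyl groups. C5, with its carbonyl oxygen O6, stands across the ring from O3, flanked by C1 and C8, each with one hydrogen.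

Nothing was optimised in a solvent model: the gas-phase geometries are kept, and the energy in such a model is computed on them as they are; the barriers told here are electronic energies, all at B3LYP-D3(BJ)/def2-SVP; a barrier is counted from the separated molecules. For this step the calculation gives a barrier of 3.2 kcal/mol in the gas phase and of 4.8 kcal/mol in a conductor-like polarizable continuum model of toluene, and the shift is +1.6 kcal/mol. With 277 steps of this class counted, the barrier shifts by a median of +1.4 kcal/mol, in eight of ten steps by +0.8 kcal/mol to +1.8 kcal/mol; this step belongs to those counted and lies within that span. If a further step of this class is in question, add 1.4 kcal/mol to the value in the gas phase, and the result estimates that step's barrier in the conductor-like model of toluene; the margin on that is 0.6 kcal/mol (so far does the span reach from its median); that margin is on the change of medium alone. With this step's own numbers the rule reads 3.2 kcal/mol plus 1.4 kcal/mol, or 4.6 kcal/mol; the calculation in the conductor-like model of toluene gives 4.8 kcal/mol; the gap, 0.2 kcal/mol, lies inside the margin; had nothing been added, 1.6 kcal/mol would lie between the two. On the same geometries the more reliable ωB97M-V/def2-TZVP gives this step a gas-phase barrier of 10.2 kcal/mol.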